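Question: how far along its path does the saddle point of this rearrangement lie, and where does that place it among the steps of its class?

Answer: the reaction as drawn is `Fc1cc(F)cc([C:8]([CH2:5][O:7][CH:3]=[CH2:1])=[CH2:6])c1>>Fc1cc(F)cc([C:8](=[CH2:5])[CH2:6][CH2:1][CH:3]=[O:7])c1`, and its structures show what sits on the reacting atoms. The six-atom chain of the reactant runs C1, C3, O7, C5, C8, C6, and it bears one substituent, an aryl group on C8. That aryl group is a phenyl ring with two fluorine atoms, each meta to the ring carbon bound to C8. The two chain ends, C1 and C6, are unsubstituted methylene carbons. C3 carries one hydrogen and is bound to O7. C5 is a methylene carbon lying between O7 and C8.

The step drawn here, read from left to right, is a Claisen-type [3,3]-sigmatropic rearrangement of an allyl vinyl or allyl aryl ether, sulfide or amine.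

The reactant `[CH2:1]=[CH:3][O:7][CH2:5][C:8](=[CH2:6])c1cc(F)cc(F)c1` is an ether. O7 joins a vinyl unit, made of C3 and C1, to an allyl unit, made of C5, C8 and C6. The aryl group stands on the central carbon of that allyl unit. The product `C=C(CCC=O)c1cc(F)cc(F)c1` is an aldehyde with an aryl-bearing alkene at the far end of its carbon chain.

Reading the two structures atom by atom gives the changes of the step. The C1-C6 bond forms, joining the two methylene ends. The O7-C5 bond breaks, so the ether linkage is gone from the product. The remaining four changes are in the bonds of the chain. C3-O7 rises to a double bond, which makes C3 the aldehyde carbon. C1-C3 drops to a single bond. C5-C8 rises to a double bond, and C8-C6 drops to a single bond. One sigma bond is thus exchanged for another, and both double bonds of the reactant move to new positions.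

The product chain therefore runs C8, C6, C1, C3, ending in the carbonyl group with O7. C5 is now a terminal methylene carbon on C8, and the aryl group stays on C8 throughout. C1 and C6 are both methylene carbons in the product, each bound to the other. At the saddle point the reacting atoms form a ring of six atoms, in the shape of a boat.

Counted from the minimum at the reactant end of the path, the energies are electronic, at B3LYP-D3(BJ)/def2-SVP in the gas phase; how far a bond has come is measured by the share made of its change in Wiberg bond order from end to end of the path.

The barrier comes to 30.6 kcal/mol, the reaction energy to -16.0 kcal/mol.

The saddle point has C1-C6 at 2.36 Å (bond order 0.32) and O7-C5 at 1.91 Å (bond order 0.44).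

At the saddle point the two forming and breaking bonds have come 43% of their way on the mean; its class, 2,117 steps computed alike, has a median of 44%, with eight of ten from 37% to 54%: this step lies inside that span.

Up to a reaction energy of -16.3 kcal/mol, their median, these steps make up the more downhill half, with saddle points at a median of 41%; the other half at 46%: in this class the bonds have come less far at the saddle points of the more downhill steps; this step is of the less downhill half.

Three classes computed alike, in the order of their median reaction energies, each with that median and with the median of how far the bonds have come at its saddle points: 158 steps of the kind a 1,3-dipolar cycloaddition of an azimine to an alkyne: -51.5 kcal/mol, 30%; this step's own class, 2,117 steps: -16.3 kcal/mol, 44%; 74 steps of the kind a loss of dinitrogen from a 2,5-disubstituted tetrazole to a nitrile imine: +20.4 kcal/mol, 68%.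

A next step of this step's class has 10 points to allow for around the class's median: eight of ten or more of its steps keep within that; less far the more downhill that next step is.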